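`[BH3-:7][NH3+:4].Cc1ccc(/[CH:6]=[N:1]/C)cc1`

Both reactions use ammonia borane, `[BH3-:7][NH3+:4]`, and in both the imine has a methyl group on N1. The imine is `C/[N:1]=[CH:6]/c1ccc(C)cc1` in one reaction and `C/[CH:6]=[N:1]/C` in the other, with a 4-methylphenyl ring on C6 in the first and a methyl group on C6 in the second. In each reaction H4 moves from N4 to N1 and H7 moves from B7 to C6. H4-N1 and H7-C6 form, H4-N4 and B7-H7 break, and C6-N1 drops to a single bond. The varied group sits directly on C6, an atom that takes on a new bond.

The forecaster reasoned that the aryl ring would conjugate with the carbon-nitrogen double bond and lower the energy of the imine itself. It expected much of that conjugation to be lost as C6 went tetrahedral on the way to the transition state. The methyl imine would have no such conjugation to lose. The forecaster thought the ring could recover some energy by delocalising charge on C6, but it judged that gain to be the smaller one. The forecaster concluded that the methyl member would have the lower barrier and that the effects on the aryl side would partly cancel.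

Energies are given in electronic energy at ωB97M-V/def2-TZVP//B3LYP-D3(BJ)/def2-SVP in the gas phase, unless something else is named, and a barrier is counted from the separated molecules. The blind forecast that the methyl member would have the lower barrier holds: the barrier in electronic energy above the separated molecules at ωB97M-V/def2-TZVP//B3LYP-D3(BJ)/def2-SVP in the gas phase for the 4-methylphenyl member, 14.0 kcal/mol, is higher than that for the methyl member, 12.7 kcal/mol. On the size of the gap, the blind forecast of 2.0 kcal/mol for the gap by which the methyl member would lie below the other, both barriers taken in electronic energy above the separated molecules at ωB97M-V/def2-TZVP//B3LYP-D3(BJ)/def2-SVP in the gas phase, came out 0.7 kcal/mol too large, which counts as a hit. With the 4-methylphenyl ring on C6 in place of the methyl group, the barrier in electronic energy above the separated molecules at ωB97M-V/def2-TZVP//B3LYP-D3(BJ)/def2-SVP in the gas phase of the 4-methylphenyl member lies 1.3 kcal/mol above that of the methyl member.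

Next come the two transition states. The charges are IAO charges and the bond orders are of Wiberg's kind, in the IAO basis, at B3LYP-D3(BJ)/def2-SVP. The transition state is early in both members. The bond to ask about now is H7-C6, at the carbon that carries the varied group. H7-C6 at the transition state of the 4-methylphenyl member, 1.68 Å, is longer than that bond at the transition state of the methyl member, 1.61 Å. H4 is the other hydrogen in transit. For its new bond to N1, H4-N1 at the transition state of the 4-methylphenyl member, 1.25 Å, is shorter than that bond at the transition state of the methyl member, 1.30 Å, and for its old bond to N4, H4-N4 at the transition state of the 4-methylphenyl member, 1.34 Å, is longer than that bond at the transition state of the methyl member, 1.28 Å. On H4, at the transition state of the methyl member, H4-N4 and H4-N1 are about equally far along, and at the transition state of the 4-methylphenyl member, H4-N4 and H4-N1 are about equally far along. On H7, at the transition state of the methyl member, B7-H7 and H7-C6 are about equally far along. For what remains at the saddle point, the two members are about the same in the B7-H7 distance, the charge on H4, the charge on N4, the charge on B7, the charge on H7, the charge on C6 and the charge on N1, all at the transition state.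

For the end of the step, the reaction energy in electronic energy between the separate, relaxed molecules of the two sides at ωB97M-V/def2-TZVP//B3LYP-D3(BJ)/def2-SVP in the gas phase for the 4-methylphenyl member, -24.8 kcal/mol, is higher than that for the methyl member, -26.8 kcal/mol. For comparison, the barrier in electronic energy above the separated molecules at B3LYP-D3(BJ)/def2-SVP in the gas phase for the methyl member, 5.2 kcal/mol, is lower than that for the 4-methylphenyl member, 7.0 kcal/mol.

Does the H7-C6 distance at the transition state go along with the barrier in this pair?

In this pair the lower barrier in electronic energy above the separated molecules at ωB97M-V/def2-TZVP//B3LYP-D3(BJ)/def2-SVP in the gas phase goes with the shorter H7-C6 distance at the transition state.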